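What did the forecaster have to go on? Only the drawn structures, the list of bonds that change, and the method; no energy, no length, no bond order. The reactant is `[H]/N=C\OCC(=C)C` and the product is `[H]/N=C\CC1(C)CO1`. With labels the step reads `[H]/N=[CH:3]\[O:8]C[C:6](C)=[CH2:1]>>[H]/N=[CH:3]\[CH2:1][C:6]1(C)C[O:8]1`. From the drawing alone anyone can see what has to happen. C3-O8 breaks. C3-C1 forms. C6-O8 forms and closes a three-membered ring of the product. C6-C1 drops to a single bond.

How did the reasoning run from there? The forecaster pictured the oxygen leaving C3 with its electrons while the alkene gives electrons to that carbon. It reasoned that the positive charge arising on C6 would then be quenched by the oxygen. The forecaster thought the methyl group on C6 and the nitrogen next to C3 would ease this. The forecaster argued that charge separation without a solvent, and the building of a small ring at the cost of two strong bonds, should still make the barrier very high. The breaking bond to oxygen was expected to be stretched but still short of full separation. The new bond from oxygen to C6 was expected to be somewhat longer, since the forecaster thought that ring closure would come after the cleavage. The forecaster judged all the bond changes to be partly advanced with neither side dominant, so it expected a central transition state.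

What has to be known first is the geometry of the saddle point. The reacting atoms C1, C3, O8 and C6 form a ring of four atoms there, and the optimised structure has a single imaginary frequency of 794i cm-1. How long is the breaking bond? It starts as C3-O8 at 1.36 Å at the reactant end of the path, and the saddle point shows C3-O8 at 1.84 Å at the transition state. The forecast of 2.00 Å for C3-O8 came out 0.16 Å too long. And the closing bond of the small ring? The calculation finds C6-O8 at 2.02 Å, on its way to C6-O8 at 1.43 Å at the product end of the path. On this distance, the blind forecast of 2.12 Å for C6-O8 at the transition state came out 0.10 Å too long, which counts as a hit.

A length says where the atoms are; how far has each bond come? A convention is needed here: charges are IAO charges and bond orders are Wiberg bond orders in the IAO basis. By that count C3-C1 has made 60% of its change in bond order at the transition state, and C3-O8 has made 57% of its change in bond order. For the ring closure, C6-O8 has made 27% of its change in bond order. On average the three forming and breaking bonds stand at 48% of their change in bond order. As to where the saddle point lies on the path, the blind forecast that the transition state would be central holds: the saddle point is central.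

How high is the climb? The convention once more: what follows is electronic energy at B3LYP-D3(BJ)/def2-SVP in the gas phase wherever nothing else is named, with each barrier counted from the minimum at the reactant end of the path. The two minima are separated by a reaction energy of 13.2 kcal/mol in electronic energy between the minima at the two ends of the path at B3LYP-D3(BJ)/def2-SVP in the gas phase. The saddle point stands at a barrier of 76.3 kcal/mol in electronic energy above the minimum at the reactant end of the path at B3LYP-D3(BJ)/def2-SVP in the gas phase. For this height, the blind forecast of 46.0 kcal/mol for the barrier in electronic energy above the minimum at the reactant end of the path at B3LYP-D3(BJ)/def2-SVP in the gas phase came out 30.3 kcal/mol too low.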